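Start with the frontier orbitals, and keep in mind who is who: partner A is `[CH:1]#[N+:5][O-:2]`, which bears C1, O2 and N5, and partner B is `[N:7]#[C:3]c1ncco1`, which bears C3 and N7. Partner A has the HOMO of partner A at -7.5 eV at B3LYP-D3(BJ)/def2-SVP and the LUMO of partner A at 0.3 eV at B3LYP-D3(BJ)/def2-SVP. Partner B has the HOMO of partner B at -7.7 eV at B3LYP-D3(BJ)/def2-SVP and the LUMO of partner B at -2.0 eV at B3LYP-D3(BJ)/def2-SVP. Which filled orbital should you pair with which empty one? The gap from the HOMO of partner B to the LUMO of partner A at B3LYP-D3(BJ)/def2-SVP, 8.1 eV, is larger than the gap from the HOMO of partner A to the LUMO of partner B at B3LYP-D3(BJ)/def2-SVP, 5.5 eV.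

Now put the whole step on the board: `[CH:1]#[N+:5][O-:2].c1coc([C:3]#[N:7])n1>>c1coc(-[c:3]2[o:2][n:5][cH:1][n:7]2)n1`. The step drawn here, read from left to right, is a 1,3-dipolar cycloaddition of a nitrile oxide to a nitrile.

Read the drawing with me. In partner A, C1 carries a hydrogen and is triply bonded to N5, which bears the positive charge, and O2 on N5 bears the negative one. In partner B, C3 is triply bonded to N7, and C3 sits on a ring carbon flanked by the ring oxygen and the ring nitrogen. Two bonds have to form, C1-N7 and O2-C3, and they close a new ring through C1, N5, O2, C3 and N7. So you have three questions. Do the two new bonds form in a single event? How far has each one come at the transition state? What becomes of C1-N5, N7-C3 and N5-O2 on the way?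

Take the geometry of the saddle point, where the reacting atoms form a ring of five atoms. The optimised structure has C1-N7 at 1.99 Å and O2-C3 at 2.30 Å at the transition state. The product end has a C1-N7 distance of 1.37 Å at the product end of the path and an O2-C3 distance of 1.34 Å.

How do you put a figure on progress? For this case, by bond order is meant the Wiberg bond order in the IAO basis, by charge the IAO charge, at B3LYP-D3(BJ)/def2-SVP. The bond order of C1-N7 at the transition state, 0.35, is larger than that of O2-C3, 0.20. C1-N7 stands at 28% of its change in bond order at the transition state, and O2-C3 stands at 17% of its change in bond order. Along the path O2-C3 lags behind C1-N7, and the path has a single stage. On average the two forming bonds stand at 22% of their change in bond order at the transition state, and this is an early transition state.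

And the bonds already present? The saddle point has a bond order of 2.15 for C1-N5 at the transition state, a bond order of 2.56 for N7-C3 and a bond order of 1.39 for N5-O2.

Has charge passed between the partners by then? You find a net charge of 0.01 e on partner A at the transition state and a net charge of -0.01 e on partner B at the transition state.

Now for energies, where barriers are counted from the separated molecules; unless something else is named they are given in electronic energy, in the gas phase, at ωB97M-V/def2-TZVP//B3LYP-D3(BJ)/def2-SVP. How high is the climb? The calculation gives a barrier in electronic energy above the separated molecules at ωB97M-V/def2-TZVP//B3LYP-D3(BJ)/def2-SVP in the gas phase that comes to 15.9 kcal/mol.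

What does it cost to bend each partner into shape? The electronic distortion energy of partner B at B3LYP-D3(BJ)/def2-SVP in the gas phase, 3.1 kcal/mol, is smaller than that of partner A, 21.0 kcal/mol. Against that cost stands an electronic interaction energy of -11.4 kcal/mol between the two distorted partners at the transition state at B3LYP-D3(BJ)/def2-SVP in the gas phase.

Where does the step end? You arrive at a reaction energy of -61.1 kcal/mol in electronic energy between the separate, relaxed molecules of the two sides at ωB97M-V/def2-TZVP//B3LYP-D3(BJ)/def2-SVP in the gas phase.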